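`C=[C:5]=[C:1](C)N.C[O:7][CH3:8]`

On C1 of `C=[C:5]=[C:1](C)N` sit a methyl group and an amino group, and its neighbour C5 is the middle carbon of two cumulated double bonds, the other of which ends in a methylene group. In `C[O:7][CH3:8]`, dimethyl ether, O7 carries two methyl groups, and one of them is C8. The step as drawn is `C=[C:5]=[C:1](C)N.C[O:7][CH3:8]>>C=[C:5]([C@@:1](C)(N)[O:7]C)[CH3:8]`. A carbon-carbon bond forms, a carbon-oxygen bond forms, a carbon-oxygen bond breaks and a carbon-carbon double bond becomes a single bond: this pattern the step shares with the other members of its class, steps that start from two molecules, all from a public data set, all recomputed alike. The sorting looks at the changing bonds and at which of them share an atom, at nothing beyond in the molecules; the members hold up to 10 non-hydrogen atoms.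

Which bonds change between the labelled atoms? In the ether, C8-O7 breaks. C8-C5 forms, a new bond from the methyl carbon to the middle carbon of the cumulated unit. O7-C1 forms, a new bond from the ether oxygen to the carbon that holds the methyl and amino groups. C1-C5 drops to a single bond. At the saddle point the reacting atoms C1, C5, C8 and O7 form a ring of four atoms.

What is new in the product `C=[C:5]([C@@:1](C)(N)[O:7]C)[CH3:8]`? C1 now bears a methoxy group, whose oxygen is O7, beside its methyl group, its amino group and C5, and it is drawn as a stereocentre. C5 now bears C8 as a methyl group next to its methylene end.

Geometries from B3LYP-D3(BJ)/def2-SVP; on them electronic energies in the gas phase, barriers from the separated molecules. At B3LYP-D3(BJ)/def2-SVP this step's barrier is 69.4 kcal/mol, at ωB97M-V/def2-TZVP 76.4 kcal/mol: a move by +7.0 kcal/mol. Of its class 179 steps are computed alike: for them that move has a median of +5.3 kcal/mol, and eight of ten lie between +2.7 kcal/mol and +9.2 kcal/mol: this step lies inside that span. In eight of ten or more of these steps the class's median, added to the barrier at B3LYP-D3(BJ)/def2-SVP, gave the barrier at ωB97M-V/def2-TZVP to within 3.9 kcal/mol: on a next step of the class computed alike allow for that much. Two distances for this step: 7.0 kcal/mol between its barriers at B3LYP-D3(BJ)/def2-SVP and at ωB97M-V/def2-TZVP as they stand, 1.7 kcal/mol once the median is added (74.7 kcal/mol): the latter is within the allowance. This step is itself among the 179 steps counted.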